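In `N#Cc1ccc([C:3]2=[CH:8][CH:7]=[CH:6][CH2:4][S:9](=O)(=O)[CH2:10]2)cc1>>N#Cc1ccc([C:3](/[CH:8]=[CH:7]\[CH:6]=[CH2:4])=[CH2:10])cc1.O=[S:9]=O`, the sulfur S9 carries two oxygen atoms and is bonded to two methylene carbons, C4 and C10. C10 is attached to C3, which bears a para-cyanophenyl group and no hydrogen, and C4 is attached to C6, which bears one hydrogen.

As drawn, from left to right, this step is a cheletropic loss of sulfur dioxide from a 2,7-dihydrothiepine 1,1-dioxide to a hexa-1,3,5-triene whose middle double bond is cis along the chain.

The reactant holds one ring of seven atoms, six carbons and one sulfur. Its two ring double bonds, C8-C3 and C6-C7, are linked by the single bond C7-C8, and each of C7 and C8 carries one hydrogen. The product side holds two separate molecules: the open-chain triene `[CH2:4]=[CH:6]/[CH:7]=[CH:8]\[C:3](=[CH2:10])c1ccc(C#N)cc1` and sulfur dioxide `O=[S:9]=O`. The bonds C4-S9 and C10-S9 break, and S9 leaves with both of its oxygen atoms, bonded to no carbon. No new bond joins two atoms that were apart in the reactant. Among the carbons, C3-C10 rises to a double bond, C7-C8 rises to a double bond, and C4-C6 rises to a double bond. C8-C3 drops to a single bond, and C6-C7 drops to a single bond. In the triene, C4 and C10 are the two ends of the chain, each a methylene group, and the one substituent of the chain stands on the carbon next to C10.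

A reaction energy is the difference between the separate, relaxed molecules of the two sides; all energies are electronic energies in the gas phase; the geometries come from B3LYP-D3(BJ)/def2-SVP and stay the same at both levels. For this step the calculation gives a reaction energy of 8.0 kcal/mol at B3LYP/def2-SVP and of 16.8 kcal/mol at B3LYP-D3(BJ)/def2-SVP; the shift is +8.8 kcal/mol. Among the 137 steps counted for this class, the median shift is +8.9 kcal/mol and eight of ten fall between +8.4 kcal/mol and +9.9 kcal/mol; among those counted, this step lies inside that span. On a further step of the class, add 8.9 kcal/mol to its reaction energy at B3LYP/def2-SVP to estimate the one at B3LYP-D3(BJ)/def2-SVP, allowing 1.0 kcal/mol, as far as that span reaches from the median; the margin is on the shift between the two levels alone, not on how accurate either level is. This step by the rule: 8.0 kcal/mol plus 8.9 kcal/mol comes to 16.9 kcal/mol, against 16.8 kcal/mol at B3LYP-D3(BJ)/def2-SVP; the difference, 0.1 kcal/mol, is inside the margin.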